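We stand at the reactant end of the path, where the board shows two separate molecules: the azide `Cc1ccc(N=[N+]=[N-])cc1` and the alkene `C=C`. With labels on the reacting atoms, the reaction as drawn is `Cc1ccc([N:3]=[N+:8]=[N-:9])cc1.[CH2:5]=[CH2:2]>>Cc1ccc([N:3]2[N:8]=[N:9][CH2:2][CH2:5]2)cc1`. As drawn, from left to right, this step is a 1,3-dipolar cycloaddition of an azide to an alkene.

Let us read the structures slowly. The azide is a chain of three nitrogens on a benzene ring, with a methyl group para to that chain. N3 is the nitrogen bonded to the ring, N8 is the central nitrogen with the formal positive charge, and N9 is the terminal nitrogen with the formal negative charge. The alkene consists of two methylene carbons, C5 and C2, joined by a double bond.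

Now we look across to the right-hand side. Two bonds form there: N3-C5 and N9-C2. The product as drawn holds a ring of five atoms, N3, N8, N9, C2 and C5, and the tolyl group stands on N3. In the same drawing, C5-C2 drops to a single bond, and N3-N8 drops to a single bond. The formal charges on N8 and N9 are gone.

Two conventions go on the board now. The level is B3LYP-D3(BJ)/def2-SVP in the gas phase, the energies are given in electronic energy and a barrier is counted from the complex of the two partners, unless something else is named. The bond orders are of Wiberg's kind, in the IAO basis.

We can set off along the path from the reactant end. Where does the transition state lie? The transition state is reached at 46% of the stretch of the path in which the bonds change. At that saddle point we read N3-C5 and N9-C2, the two bonds that form. 46% into the stretch of the path in which the bonds change, the electronic energy at B3LYP-D3(BJ)/def2-SVP in the gas phase stands at 17.0 kcal/mol above the complex of the two partners; N3-C5 is 2.15 Å long (bond order 0.32), N9-C2 is 2.13 Å long (0.37).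

How high is the saddle point? The calculation finds a barrier of 17.0 kcal/mol above the complex of the two partners, in electronic energy at B3LYP-D3(BJ)/def2-SVP in the gas phase. Next to it we write a barrier of 22.1 kcal/mol above the complex of the two partners, in electronic energy at ωB97M-V/def2-TZVP//B3LYP-D3(BJ)/def2-SVP in the gas phase.

How far have the bond changes come at the transition state? Judged by how far the bond changes have come at the transition state, 35% on average (under 40% early, over 60% late), the transition state is early; the per cent of the stretch says where it lies on the way, which is another measure. The path runs in one stage.

We go on along the path and read N3-C5 and N9-C2 once more. 74% into the stretch of the path in which the bonds change, the electronic energy at B3LYP-D3(BJ)/def2-SVP in the gas phase stands at 6.6 kcal/mol above the complex of the two partners; N3-C5 is 1.88 Å long (bond order 0.67), N9-C2 is 1.79 Å long (0.76). The path goes on beyond the point at 74% of that stretch: the energy there is still 31.8 kcal/mol above the minimum at the product end of the path. The step comes out with a reaction energy of -25.2 kcal/mol between the minima at the two ends of the path, in electronic energy at B3LYP-D3(BJ)/def2-SVP in the gas phase.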